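Take a look at the board with me, and read the step straight from its drawing: `O=c1o[cH:3][cH:5][cH:4][cH:1]1.CC(=O)/[CH:7]=[CH:9]/N(C)C>>CC(=O)[C@@H:7]1[C@H:3]2OC(=O)[C@H:1]([CH:4]=[CH:5]2)[C@H:9]1N(C)C`. The step drawn here, read from left to right, is a Diels-Alder reaction of a 2-pyrone with an alkene.

What sits on or next to the reacting atoms? Start with the six-membered ring on the left, the pyrone. C1 is bonded to the ring's carbonyl carbon, and C3 is bonded to the ring oxygen. Each of these two atoms carries one hydrogen. Between them run C4 and C5, again with one hydrogen each. Write the ring with its double bonds drawn out and you find them at C1-C4 and C5-C3.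

Now the partner, an open chain. C7 carries an acetyl group and C9 carries a dimethylamino group, with one hydrogen on each carbon, and C9-C7 is the double bond between them.

Which bonds are new on the product side? You count two: C1-C9 forms and C3-C7 forms. Which bonds are gone? As drawn, none breaks. C1-C4 drops to a single bond, C5-C3 drops to a single bond and C9-C7 drops to a single bond, while C4-C5 rises to a double bond.

What is the product, then? It is one bridged bicycle with C1 and C3 as its bridgeheads. Three bridges of two atoms link them: C4 and C5; C9 and C7; and the carbonyl carbon with the ring oxygen, a ring ester. C1, C3, C7 and C9 are each drawn with a defined configuration.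

Each reaction energy is taken between the separate, relaxed molecules of the two sides; the comparison is of electronic energies in the gas phase; only the level of the energy changes: the geometries are those of B3LYP-D3(BJ)/def2-SVP. From M06-2X/def2-TZVP to ωB97M-V/def2-TZVP this step's reaction energy goes from -13.7 kcal/mol to -18.3 kcal/mol; the shift is -4.6 kcal/mol. Over 317 counted steps of this class, the median shift is -4.1 kcal/mol and eight of ten fall between -4.7 kcal/mol and -3.5 kcal/mol; this step, one of those counted, lies inside that span. For a further step of this class, the reaction energy at ωB97M-V/def2-TZVP is estimated as the one at M06-2X/def2-TZVP less 4.1 kcal/mol; the margin is 0.6 kcal/mol (how far the span above reaches from its median); the margin is on the shift between the two levels alone, not on how accurate either level is. This step by the rule: -13.7 kcal/mol less 4.1 kcal/mol comes to -17.8 kcal/mol, against -18.3 kcal/mol at ωB97M-V/def2-TZVP, 0.5 kcal/mol away, inside the margin.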